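`CC[C:2]#[N+:6][O-:5].CN(C)C(=O)[C:1]#[N:7]`

An ethyl group sits on C2 and a dimethylamide group, bonded through its carbonyl carbon, sits on C1 in the step as drawn: `CC[C:2]#[N+:6][O-:5].CN(C)C(=O)[C:1]#[N:7]>>CC[c:2]1[n:6][o:5][c:1](C(=O)N(C)C)[n:7]1`.

As drawn, from left to right, this step is a 1,3-dipolar cycloaddition of a nitrile oxide to a cyano group.

What are the two molecules on the left? One is the nitrile oxide `CC[C:2]#[N+:6][O-:5]`, a chain of C2, N6 and O5: C2 is triple-bonded to N6, N6 bears a formal positive charge, and O5, singly bonded to N6, bears a formal negative charge. The other is `CN(C)C(=O)[C:1]#[N:7]`, with C1 triple-bonded to N7 as its cyano group.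

What stands on the right? A single molecule, `CC[c:2]1[n:6][o:5][c:1](C(=O)N(C)C)[n:7]1`, holds a five-membered ring of C2, N6, O5, C1 and N7, with no formal charge on any atom.

Which bonds are new, and which are gone? C2-N7 forms and O5-C1 forms, joining the two ends of the nitrile oxide to the two atoms of the cyano group. Nothing breaks outright: C2-N6 and N7-C1, triple on the left, stand as ring bonds on the right.

The energies are electronic, in the gas phase; the geometries come from B3LYP-D3(BJ)/def2-SVP and stay the same at both levels; by reaction energy is meant the difference between the separate, relaxed molecules of the two sides. This step's reaction energy is -54.7 kcal/mol at B3LYP-D3(BJ)/def2-SVP and -48.5 kcal/mol at B3LYP-D3(BJ)/def2-TZVP; that is a shift of +6.2 kcal/mol. Over 67 counted steps of this class, shifts run from +4.7 kcal/mol to +6.2 kcal/mol in eight cases of ten, with a median of +5.7 kcal/mol; this step is not among those counted; it lies at the upper end of that span. As to a further step of the class, the class's rule gives that step's reaction energy at B3LYP-D3(BJ)/def2-TZVP as the one at B3LYP-D3(BJ)/def2-SVP plus 5.7 kcal/mol; 1.0 kcal/mol is the margin, that span's farthest reach from its median; such a margin covers the move from one level to the other and says nothing of the error left at the second. Worked on this step, -54.7 kcal/mol plus 5.7 kcal/mol makes -49.0 kcal/mol, where B3LYP-D3(BJ)/def2-TZVP gives -48.5 kcal/mol, 0.5 kcal/mol away, inside the margin; without the median shift the two values lie 6.2 kcal/mol apart.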